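How high is the barrier for this step, and how far does the number differ from one level of theory to another?

At the saddle point of `C[CH:1](C)[CH:6](N)[NH:4]O.[O:7]=[CH2:2]>>C[CH:1](C)[CH2:2][OH:7].N/[CH:6]=[N:4]\O`, the reacting atoms form a ring of six: C1, C2, O7, H4, N4 and C6. Read the two sides around that ring. C1 carries two methyl groups and is bonded to C6; C6 also bears an amino group and N4; N4 bears a hydroxyl group and H4. The partner is formaldehyde, with C2 doubly bonded to O7. Going across the step, C1-C2 forms and O7-H4 forms, while C1-C6 breaks and H4-N4 breaks. C6-N4 rises to a double bond and C2-O7 drops to a single bond. So two bonds form and two break in the same step, and H4 passes from nitrogen to oxygen.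

The saddle point and the minima on both sides were optimised at B3LYP-D3(BJ)/def2-SVP in gas phase; every other level is a single point on those geometries. What barrier does each level give for this ring? What reaction energy does each give? How far does each barrier lie from the one at the geometry's own level?

Energies are given in electronic energy at B3LYP-D3(BJ)/def2-SVP in the gas phase, unless something else is named, and a barrier is counted from the separated molecules. The starting figure is a 51.0 kcal/mol barrier in electronic energy above the separated molecules at B3LYP-D3(BJ)/def2-SVP in the gas phase. The first single point gives a 57.0 kcal/mol barrier in electronic energy above the separated molecules at B3LYP/def2-SVP//B3LYP-D3(BJ)/def2-SVP in the gas phase. The second single point comes to a 62.2 kcal/mol barrier in electronic energy above the separated molecules at M06-2X/def2-TZVP//B3LYP-D3(BJ)/def2-SVP in the gas phase. The third gives a 63.6 kcal/mol barrier in electronic energy above the separated molecules at ωB97M-V/def2-TZVP//B3LYP-D3(BJ)/def2-SVP in the gas phase.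

Now the reaction energies. For the whole step, the starting figure is a reaction energy of -14.7 kcal/mol in electronic energy between the separate, relaxed molecules of the two sides at B3LYP-D3(BJ)/def2-SVP in the gas phase. The first single point gives a reaction energy of -16.7 kcal/mol in electronic energy between the separate, relaxed molecules of the two sides at B3LYP/def2-SVP//B3LYP-D3(BJ)/def2-SVP in the gas phase. The second comes to a reaction energy of -15.7 kcal/mol in electronic energy between the separate, relaxed molecules of the two sides at M06-2X/def2-TZVP//B3LYP-D3(BJ)/def2-SVP in the gas phase. The third gives a reaction energy of -14.3 kcal/mol in electronic energy between the separate, relaxed molecules of the two sides at ωB97M-V/def2-TZVP//B3LYP-D3(BJ)/def2-SVP in the gas phase.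

How far, then, does each single point stand from the geometry's own level? Take them in the same order. In electronic energy in the gas phase, the change from B3LYP-D3(BJ)/def2-SVP to B3LYP/def2-SVP//B3LYP-D3(BJ)/def2-SVP raises the barrier, counted from the separated molecules, by 6.0 kcal/mol. For the second single point, in electronic energy in the gas phase, the change from B3LYP-D3(BJ)/def2-SVP to M06-2X/def2-TZVP//B3LYP-D3(BJ)/def2-SVP raises the barrier, counted from the separated molecules, by 11.2 kcal/mol. For the third, in electronic energy in the gas phase, the change from B3LYP-D3(BJ)/def2-SVP to ωB97M-V/def2-TZVP//B3LYP-D3(BJ)/def2-SVP raises the barrier, counted from the separated molecules, by 12.6 kcal/mol.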